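Here is the problem as it is set. Take the step `C1[C@@H]2N3[C@H]1[C@@H:2]3[C@@H:6]2[OH:5]>>C1[C@@H]([CH:6]=[O:5])N2[C@H]1[CH2:2]2`. Find the barrier above the reactant and the lengths of C2-H5, O5-H5 and C6-C2 at the transition state.

Bond orders (Wiberg, IAO basis) and IAO charges are ours, at B3LYP-D3(BJ)/def2-SVP on the geometries of the data set of Grambow, Pattanaik and Green, as is any energy named at that level. The saddle point and the energies at B97-D3/def2-mSVP are that set's own: electronic energies in the gas phase, each side as the set optimised it. The set checked that the motion of the imaginary mode fits the bonds that change, and it reports no path followed down from the saddle point.

Now the solution, and you begin with the drawn structures. Which bonds change? In the reactant, H5 sits on O5, O5 sits on C6, and C6 is bonded to C2. In the product, the former H5 is on C2 and C6 is the carbon of a formyl group. So C2-H5 forms, O5-H5 breaks and C6-C2 breaks, and O5-C6 rises to a double bond. What kind of transition state is this? The reacting atoms O5, H5, C2 and C6 form a ring of four atoms.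

What would you say of the height with no computer at hand? The forecaster reasoned that a four-atom ring squeezes the hydrogen between oxygen and carbon, which should by itself make the step costly. It thought that opening the small fused ring, the nitrogen lone pair next to C2 and the developing carbonyl group at C6 should pull the cost down a good deal. For the hydrogen, the forecaster expected a place roughly between the two atoms and somewhat closer to oxygen, because it thought the carbon-carbon cleavage would come behind the hydrogen shift.

How high is it, then? The calculation gives a 69.1 kcal/mol barrier above the reactant. On the barrier: the blind forecast of 36.0 kcal/mol for the barrier came out 33.1 kcal/mol too low. For the whole step the calculation gives a -16.5 kcal/mol reaction energy. The way back has a reverse barrier of 85.6 kcal/mol above the product.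

Where does the hydrogen sit? The calculation places O5-H5 at 0.97 Å in the reactant, and the saddle point shows 1.45 Å for C2-H5 and 1.32 Å for O5-H5 and 1.89 Å for C6-C2 at the transition state. On the new bond to carbon: the forecast of 1.48 Å for C2-H5 came out 0.03 Å too long, which counts as a hit. On the bond to oxygen: the forecast of 1.22 Å for O5-H5 came out 0.10 Å too short, which counts as a hit.

How far has each bond come? In bond order, C2-H5 has made 29% of its change in bond order, and C6-C2 has made 52% of its change in bond order. Comparing these two: at the transition state, C6-C2 is further along than C2-H5. Judged by these two bonds, the guess that the carbon-carbon cleavage would come behind the hydrogen shift did not hold.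

In short: a barrier of 69.1 kcal/mol above the reactant at B97-D3/def2-mSVP; C2-H5 at 1.45 Å and O5-H5 at 1.32 Å and C6-C2 at 1.89 Å at the transition state.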